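In `Br[C:5]([CH:8]=[CH2:1])=[CH2:6].C[C:3](C1CC1)=[S:7]>>C[C@@:3]1(C2CC2)[CH2:1][CH:8]=[C:5](Br)[CH2:6][S:7]1` two bonds have to be made, C1-C3 and C6-S7, and what else has to change? Nothing is drawn as broken outright: C3-S7 drops to a single bond, C1-C8 drops to a single bond, C5-C6 drops to a single bond, and C8-C5 rises to a double bond. The new ring, as drawn in the product, holds six atoms, with the bromine on C5 and the methyl and cyclopropyl groups on C3. The step drawn here, read from left to right, is a hetero-Diels-Alder reaction of a diene with a thiocarbonyl compound.

Before any number, what has to be known? Where the structures came from. The saddle point and the minima on both sides were optimised at B3LYP-D3(BJ)/def2-SVP, and every other level named here is a single point on those geometries. The level is B3LYP-D3(BJ)/def2-SVP in the gas phase, the energies are given in electronic energy and a barrier is counted from the separated molecules, unless something else is named. How high, then, is the barrier at the level that found these geometries? The calculation answers with a 9.4 kcal/mol barrier in electronic energy above the separated molecules at B3LYP-D3(BJ)/def2-SVP in the gas phase.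

Is that number tied to its level? Only the other levels can tell. Two of them share one basis set, so take that pair to begin with. The first returns a 20.3 kcal/mol barrier in electronic energy above the separated molecules at B3LYP/6-31G(d)//B3LYP-D3(BJ)/def2-SVP in the gas phase. Its partner returns a 9.6 kcal/mol barrier in electronic energy above the separated molecules at B3LYP-D3(BJ)/6-31G(d)//B3LYP-D3(BJ)/def2-SVP in the gas phase. A third basis set comes next, and for it the calculation has a 12.9 kcal/mol barrier in electronic energy above the separated molecules at B3LYP-D3(BJ)/def2-TZVP//B3LYP-D3(BJ)/def2-SVP in the gas phase. What do other functionals give on that third basis set? One of them yields a 15.2 kcal/mol barrier in electronic energy above the separated molecules at M06-2X/def2-TZVP//B3LYP-D3(BJ)/def2-SVP in the gas phase. The remaining one yields a 10.8 kcal/mol barrier in electronic energy above the separated molecules at PBE0-D3(BJ)/def2-TZVP//B3LYP-D3(BJ)/def2-SVP in the gas phase.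

The end of the step needs the same scrutiny, so now the reaction energies, in the same order. The geometry's own level opens the series with a reaction energy that comes to -34.1 kcal/mol in electronic energy between the separate, relaxed molecules of the two sides at B3LYP-D3(BJ)/def2-SVP in the gas phase. The pair on the shared basis set brings a reaction energy that comes to -23.4 kcal/mol in electronic energy between the separate, relaxed molecules of the two sides at B3LYP/6-31G(d)//B3LYP-D3(BJ)/def2-SVP in the gas phase. Its second member brings a reaction energy that comes to -33.4 kcal/mol in electronic energy between the separate, relaxed molecules of the two sides at B3LYP-D3(BJ)/6-31G(d)//B3LYP-D3(BJ)/def2-SVP in the gas phase. On the third basis set the step has a reaction energy that comes to -28.5 kcal/mol in electronic energy between the separate, relaxed molecules of the two sides at B3LYP-D3(BJ)/def2-TZVP//B3LYP-D3(BJ)/def2-SVP in the gas phase. The next functional there gives a reaction energy that comes to -34.9 kcal/mol in electronic energy between the separate, relaxed molecules of the two sides at M06-2X/def2-TZVP//B3LYP-D3(BJ)/def2-SVP in the gas phase. The series closes with a reaction energy that comes to -39.1 kcal/mol in electronic energy between the separate, relaxed molecules of the two sides at PBE0-D3(BJ)/def2-TZVP//B3LYP-D3(BJ)/def2-SVP in the gas phase.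

One question is left: how far does each barrier lie from the one at the geometry's own level, and in which direction? Take the levels once more in their order. For the opening level of the pair, with B3LYP-D3(BJ)/def2-SVP as the reference, B3LYP/6-31G(d)//B3LYP-D3(BJ)/def2-SVP gives a barrier, counted from the separated molecules, that is 10.9 kcal/mol higher, in electronic energy in the gas phase. For its partner, with B3LYP-D3(BJ)/def2-SVP as the reference, B3LYP-D3(BJ)/6-31G(d)//B3LYP-D3(BJ)/def2-SVP moves the barrier, counted from the separated molecules, by no more than 0.2 kcal/mol, in electronic energy in the gas phase: the two values count as about the same. Turning to the third basis set, with B3LYP-D3(BJ)/def2-SVP as the reference, B3LYP-D3(BJ)/def2-TZVP//B3LYP-D3(BJ)/def2-SVP gives a barrier, counted from the separated molecules, that is 3.5 kcal/mol higher, in electronic energy in the gas phase. The next functional on that basis set brings its own figure: with B3LYP-D3(BJ)/def2-SVP as the reference, M06-2X/def2-TZVP//B3LYP-D3(BJ)/def2-SVP gives a barrier, counted from the separated molecules, that is 5.8 kcal/mol higher, in electronic energy in the gas phase. And for the remaining level, with B3LYP-D3(BJ)/def2-SVP as the reference, PBE0-D3(BJ)/def2-TZVP//B3LYP-D3(BJ)/def2-SVP gives a barrier, counted from the separated molecules, that is 1.4 kcal/mol higher, in electronic energy in the gas phase.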